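`Clc1ccccc1[C:6]#[N+:3][O-:8].C[C:2]#[CH:5]`

Five atoms make up the ring in which the bonds change: C6, N3 and O8 of one reactant, C2 and C5 of the other. Take none of that on trust; the drawing is the thing to check it against: `Clc1ccccc1[C:6]#[N+:3][O-:8].C[C:2]#[CH:5]>>C[c:2]1[c:6](-c2ccccc2Cl)[n:3][o:8][cH:5]1`. As drawn, from left to right, this step is a 1,3-dipolar cycloaddition of a nitrile oxide to an alkyne.

Go through the labels one at a time. C6 carries the benzene ring, and the chlorine stands on the ring carbon next to the one bonded to C6. A triple bond joins C6 to N3, which bears the positive formal charge, and O8, bonded to N3, bears the negative one. In the other reactant a triple bond joins C2 to C5; C2 carries the methyl group and C5 carries a hydrogen. Two bonds form, C6-C2 and O8-C5. On the product side the atoms stand in one ring, in the sequence C2, C6, N3, O8, C5, with the benzene ring still on C6 and the methyl group still on C2.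

The drawing gives connections and formal charges. Numbers need their terms fixed. Throughout, energies are given in electronic energy at B3LYP-D3(BJ)/def2-SVP in the gas phase and a barrier is counted from the complex of the two partners, unless something else is named. Likewise, by bond order is meant the Wiberg bond order in the IAO basis.

Where on the path does the transition state lie? The transition state comes at 26% of the stretch of the path in which the bonds change. Look there at the pair C6 and C2 and the pair O8 and C5: at 26% of the stretch of the path in which the bonds change, the electronic energy at B3LYP-D3(BJ)/def2-SVP in the gas phase is 18.1 kcal/mol above the complex of the two partners, with C6-C2 at 2.24 Å (bond order 0.26), O8-C5 at 2.27 Å (0.23).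

How high is the barrier, and what does a second level of theory make of it? The climb comes out as a barrier of 18.1 kcal/mol above the complex of the two partners, in electronic energy at B3LYP-D3(BJ)/def2-SVP in the gas phase, and beside it stands a barrier of 20.7 kcal/mol above the complex of the two partners, in electronic energy at ωB97M-V/def2-TZVP//B3LYP-D3(BJ)/def2-SVP in the gas phase.

How far have the two new bonds come at the transition state? The two forming bonds have made 21% of their change in bond order at the transition state, on average: by that measure (under 40% early, over 60% late) it is early; where it lies on the way, in per cent of the stretch, is another measure. Along the path the bonds change in one stage.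

And what do C6-C2 and O8-C5 look like toward the close of that stretch? At 97% of the stretch of the path in which the bonds change, the electronic energy at B3LYP-D3(BJ)/def2-SVP in the gas phase is 60.4 kcal/mol below the complex of the two partners, with C6-C2 at 1.49 Å (bond order 1.14), O8-C5 at 1.48 Å (1.04).

From the point at 97% of that stretch the energy has 11.0 kcal/mol yet to fall to the minimum at the product end of the path. The calculation gives a -71.4 kcal/mol reaction energy between the minima at the two ends of the path, in electronic energy at B3LYP-D3(BJ)/def2-SVP in the gas phase.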